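Which bonds have to be made and broken in `CCC(=O)[C:2]1=[C:8](Cl)[CH2:7][S:5](=O)(=O)[CH2:9]1>>CCC(=O)[C:2]([C:8](Cl)=[CH2:7])=[CH2:9].O=[S:5]=O`?

Start with the two that break, C7-S5 and C9-S5, both of them bonds to the same sulfur atom. The step drawn here, read from left to right, is a cheletropic loss of sulfur dioxide from a 3-sulfolene to a diene. On the left stands a single molecule, `CCC(=O)[C:2]1=[C:8](Cl)[CH2:7][S:5](=O)(=O)[CH2:9]1`. It is a five-membered ring of four carbon atoms and one sulfur atom, and that sulfur atom carries two oxygen atoms. On the right stand two molecules: the open-chain diene `[CH2:7]=[C:8](Cl)[C:2](=[CH2:9])C(=O)CC` and sulfur dioxide, `O=[S:5]=O`. S5 and its two oxygen atoms make up the sulfur dioxide, and the ring is gone. The new bonds on the product side are double bonds. C7-C8 rises to a double bond. C2-C9 rises to a double bond as well. C8-C2, the one carbon-carbon double bond of the ring, drops to a single bond. Both new double bonds join atoms that are already neighbours in the ring, and the drawing links no pair of atoms that was apart on the left. C7 and C9 are methylene carbons, and they are the two ends of the diene, whose chain runs C7, C8, C2, C9. At the inner positions, C8 carries a chlorine atom, and C2 carries a propanoyl group through its carbonyl carbon.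

Throughout this class one molecule becomes two; both reaction energies are differences between the separate, relaxed molecules of the two sides, product side less reactant side; energies, geometries and harmonic frequencies alike come from B3LYP-D3(BJ)/def2-SVP, gas phase. In electronic energy the reaction energy is 8.3 kcal/mol, with zero-point energy 4.2 kcal/mol: this step's correction comes to -4.1 kcal/mol. Splitting one molecule into two turns some vibrations into free motion; each vibration holds zero-point energy even at absolute zero, and the product side carries less of that energy. Taking every class together, over 8,144 computed steps in which one molecule becomes two, none larger than 24 non-hydrogen atoms, the middle one of the corrections is -3.8 kcal/mol; four in five stay between -5.0 kcal/mol and -2.4 kcal/mol; for any such step of a class not counted here: take 3.8 kcal/mol off its electronic reaction energy; margin 1.4 kcal/mol. Set apart as this class, 493 counted steps show a median correction of -3.5 kcal/mol, with -3.8 kcal/mol to -3.2 kcal/mol for four in five; this step lies under that range. The finer rule puts the reaction energy with zero-point energy of a further step of the class at its electronic reaction energy less 3.5 kcal/mol, margin 0.3 kcal/mol, as far as that range reaches from the median; both margins are on the correction between the two kinds of energy, neither on the level's own error. This step by the coarser rule: 4.5 kcal/mol, against 4.2 kcal/mol from the calculation, a gap of 0.3 kcal/mol, inside that rule's margin of 1.4 kcal/mol. The class's rule, worked likewise: 8.3 kcal/mol less 3.5 kcal/mol gives 4.8 kcal/mol, 0.6 kcal/mol from the computed 4.2 kcal/mol, outside the class's margin of 0.3 kcal/mol; of the two the rule by the count of molecules lands nearer. Oxidised sulfur needs a larger basis than def2-SVP. This step's electronic reaction energy is better taken from ωB97M-V/def2-TZVP, which on the same geometries gives +16.8 kcal/mol.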